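The phenyl member: `C[C:7]([CH:3]=[CH2:1])=[CH2:6].c1ccc([CH:9]=[S:8])cc1>>C[C:7]1=[CH:3][CH2:1][S:8][C@H:9](c2ccccc2)[CH2:6]1`. The methyl member: `C[C:7]([CH:3]=[CH2:1])=[CH2:6].C[CH:9]=[S:8]>>C[C:7]1=[CH:3][CH2:1][S:8][C@H:9](C)[CH2:6]1`. One class holds both reactions shown: taken from left to right as drawn, either one is a hetero-Diels-Alder reaction of a diene with a thiocarbonyl compound.

The phenyl member carries a phenyl group on C9 where the methyl member carries a methyl group; that is the one change between the two structures. On the left-hand side of each reaction stand two molecules: the diene, with double bonds C3-C1 and C6-C7 on either side of the single bond C7-C3, and the thiocarbonyl compound, with its double bond C9-S8. On the right-hand side of each stands one molecule, a six-membered ring running through C1, C3, C7, C6, C9 and S8. Two bonds are present there that the left-hand side lacks: C6-C9 forms, and C1-S8 forms. C3-C1, C6-C7 and C9-S8 each drops to a single bond. C7-C3 rises to a double bond, the double bond of the ring. The changed group stands directly on C9 on each side, an atom whose bonds change. On the left, C9 is the thiocarbonyl carbon, bearing the group and a hydrogen. On the right, C9 is a ring carbon between S8 and C6, bearing that group and that hydrogen.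

At neither level is a structure relaxed again: reactants and products stand as optimised at B3LYP-D3(BJ)/def2-SVP; one definition serves both members: right-hand side less left-hand side, taken between the separate, relaxed molecules of the two sides; the reaction energies compared are electronic ones, for the gas phase; two reaction energies within 1.0 kcal/mol of each other are too close to call; otherwise the more negative one is named as the lower. At B3LYP-D3(BJ)/def2-SVP the phenyl member shows a reaction energy of -36.1 kcal/mol, the methyl member one of -41.8 kcal/mol; the methyl member's reaction energy is the lower of the two, by 5.7 kcal/mol. The phenyl member's reaction energy at ωB97M-V/def2-TZVP amounts to -40.1 kcal/mol, the methyl member's to -43.7 kcal/mol: a difference of 3.6 kcal/mol, and the methyl member lies lower. Run the methyl member's reaction forwards and the phenyl member's backwards, on paper: the energy of that exchange is the methyl member's reaction energy less the phenyl member's. The step from B3LYP-D3(BJ)/def2-SVP to ωB97M-V/def2-TZVP changes the reaction energy of the phenyl member by -4.0 kcal/mol and that of the methyl member by -1.9 kcal/mol; the difference reads -5.7 kcal/mol at B3LYP-D3(BJ)/def2-SVP and -3.6 kcal/mol at ωB97M-V/def2-TZVP and so changes by 2.1 kcal/mol. Within the class (32 counted pairs from 54 reactions), the median shift of a reaction energy is 3.8 kcal/mol in size, the median change of a difference 0.5 kcal/mol; eight in ten differences change by 1.1 kcal/mol or less; a lower member can be named at B3LYP-D3(BJ)/def2-SVP in 26 pairs: at ωB97M-V/def2-TZVP the same member is lower in 22, the other in 1, and the call is too close in 3; this pair is one of the pairs counted for the class. If a pair is a new one of this class, take the difference at ωB97M-V/def2-TZVP to be its value at B3LYP-D3(BJ)/def2-SVP: within 1.1 kcal/mol of that value eight times out of ten; the ranking is kept in 22 of 26 ranked pairs; single reaction energies are shifted at least twice as much, 3.8 kcal/mol against 0.5 kcal/mol in the median; what is measured is the change of level, not the error of either level. In this pair the difference changes by 2.1 kcal/mol, outside the rule's 1.1 kcal/mol; the methyl member stays the lower member, at B3LYP-D3(BJ)/def2-SVP and at ωB97M-V/def2-TZVP.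

How often such an estimate holds was counted on some computed cases of the class; for further cases it may hold less often.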